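`C[C@@H:8]1[CH:9]=[C:7](c2cccc([N+](=O)[O-])c2)[CH2:2][N:4]=[N:3]1`

A: Both paths start from one kind of ring, with six atoms in it: C8, C9, C7, C2, N4 and N3. C8 carries a methyl group and is bonded to N3 and C9. C7 carries a phenyl ring with a nitro group in the meta position. C2 is a methylene group between C7 and N4. N4 and N3 are joined by a double bond, and C9 and C7 by another. As drawn for the E-alkene path, the ring is `C[C@@H:8]1[CH:9]=[C:7](c2cccc([N+](=O)[O-])c2)[CH2:2][N:4]=[N:3]1`.

B: Which bonds change on the way out?

A: The list is shared by both paths. C8-N3 breaks and C2-N4 breaks. N4-N3 ends as a triple bond, in a free nitrogen molecule. C8-C9 rises to a double bond, C7-C2 rises to a double bond, and C9-C7 drops to a single bond. The six-membered ring is gone, C2 is a methylene end, and the aryl group stays on C7.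

B: If the bonds are shared, what separates the two paths?

A: Their names, and the geometry at the new double bond. The E-alkene path runs `C[C@@H:8]1[CH:9]=[C:7](c2cccc([N+](=O)[O-])c2)[CH2:2][N:4]=[N:3]1>>C/[CH:8]=[CH:9]/[C:7](c1cccc([N+](=O)[O-])c1)=[CH2:2].[N:4]#[N:3]` and ends in `C=C(/C=C/C)c1cccc([N+](=O)[O-])c1`. The Z-alkene path runs `C[C@H:8]1[CH:9]=[C:7](c2cccc([N+](=O)[O-])c2)[CH2:2][N:4]=[N:3]1>>C/[CH:8]=[CH:9]\[C:7](c1cccc([N+](=O)[O-])c1)=[CH2:2].[N:4]#[N:3]` and ends in `[CH2:2]=[C:7](/[CH:9]=[CH:8]\C)c1cccc([N+](=O)[O-])c1`. The ring on that second path is drawn with the opposite sense at C8, so the two drawn rings are mirror images, but either enantiomer can take either path.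

B: Then two things are open. What lengths do C8-N3 and C2-N4 have at each transition state? And how high is each barrier?

A: Take the lengths. For bonds and atoms, charges are IAO charges and bond orders are Wiberg bond orders in the IAO basis, at B3LYP-D3(BJ)/def2-SVP. On the E-alkene path, the saddle point shows C8-N3 at 1.89 Å and C2-N4 at 1.76 Å at the E-alkene transition state.

B: And on the Z-alkene path?

A: The optimised structure there has C8-N3 at 1.89 Å and C2-N4 at 1.82 Å at the Z-alkene transition state.

B: Now the heights. On what convention do they stand?

A: What follows is electronic energy at ωB97M-V/def2-TZVP on geometries from B3LYP-D3(BJ)/def2-SVP in the gas phase wherever nothing else is named, with each barrier counted from the reactant at its lowest located minimum. Across the pair, from the Z-alkene path to the E-alkene path the barrier in electronic energy above the reactant at its lowest located minimum at ωB97M-V/def2-TZVP//B3LYP-D3(BJ)/def2-SVP in the gas phase goes down by 5.6 kcal/mol, from 17.6 kcal/mol to 12.0 kcal/mol.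

B: And the verdict on the two paths?

A: The E-alkene path is favoured over the Z-alkene path, of the paths computed.

B: Where do the two transition states differ? Begin with C2-N4.

A: C2-N4 at the Z-alkene transition state, 1.82 Å, is longer than that bond at the E-alkene transition state, 1.76 Å.

B: Where does each transition state stand along its own path?

A: The E-alkene transition state is early, while the Z-alkene transition state is central.

B: On the Z-alkene path, how do the two breaking bonds compare in progress?

A: C8-N3 and C2-N4 are about equally far along at the Z-alkene transition state.

B: And on the E-alkene path, how do the two lengths stand side by side?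

A: C2-N4 at the E-alkene transition state, 1.76 Å, is shorter than C8-N3, 1.89 Å.

B: What about C8-N3 across the paths, and the charges on the reacting atoms?

A: The two paths are about the same in the C8-N3 distance, the charge on C8, the charge on C2, the charge on N4 and the charge on N3, all at the transition state.

B: Now the far side of each path, with the product and the nitrogen molecule apart. What energy does each reaction come to?

A: The reaction energy in electronic energy between the separate, relaxed molecules of the two sides at ωB97M-V/def2-TZVP//B3LYP-D3(BJ)/def2-SVP in the gas phase on the Z-alkene path, -33.6 kcal/mol, is higher than that on the E-alkene path, -35.8 kcal/mol.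

B: And the barriers with the method used for the geometries?

A: The barrier in electronic energy above the reactant at its lowest located minimum at B3LYP-D3(BJ)/def2-SVP in the gas phase on the Z-alkene path, 13.7 kcal/mol, is higher than that on the E-alkene path, 8.7 kcal/mol.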